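`CC(=O)O/[CH:8]=[CH:3]/[CH:1]=[CH2:2].N#C/[CH:5]=[CH:6]/Cl`

Six atoms make up the ring in which the bonds change at the saddle point: C8, C3, C1 and C2 of the diene `[CH2:2]=[CH:1]/[CH:3]=[CH:8]/OC(C)=O`, and C5 and C6 of its partner `N#C/[CH:5]=[CH:6]/Cl`. The acetoxy group stands on C8, the cyano group on C5 and the chlorine on C6. In the labelled reaction `CC(=O)O/[CH:8]=[CH:3]/[CH:1]=[CH2:2].N#C/[CH:5]=[CH:6]/Cl>>CC(=O)O[C@@H:8]1[CH:3]=[CH:1][CH2:2][C@@H:6](Cl)[C@@H:5]1C#N`, C2-C6 forms and C8-C5 forms. C1-C3 rises to a double bond. C2-C1 drops to a single bond, C3-C8 drops to a single bond, and C6-C5 drops to a single bond. The product `CC(=O)O[C@@H:8]1[CH:3]=[CH:1][CH2:2][C@@H:6](Cl)[C@@H:5]1C#N` is a cyclohexene that carries three stereocentres, at C8, C5 and C6, and the transition state located for it is the endo one.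

Two things are open once the structures are drawn. How high does the saddle point lie above the two molecules, and by how much does that number differ when other levels are applied to the same set of optimised structures? A convention is needed at this point: energies are given in electronic energy at B3LYP-D3(BJ)/def2-SVP in the gas phase, unless something else is named, and a barrier is counted from the separated molecules. The geometry's own level yields a barrier of 11.3 kcal/mol in electronic energy above the separated molecules at B3LYP-D3(BJ)/def2-SVP in the gas phase. For the whole step it returns a reaction energy in electronic energy between the separate, relaxed molecules of the two sides at B3LYP-D3(BJ)/def2-SVP in the gas phase that comes to -45.5 kcal/mol.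

The other levels enter as single points on the saddle point and on the minima of both sides. Three of them share a name and differ in basis set. With the first of these the step has a barrier of 13.9 kcal/mol in electronic energy above the separated molecules at M06-2X/6-31G(d)//B3LYP-D3(BJ)/def2-SVP in the gas phase; set against B3LYP-D3(BJ)/def2-SVP, M06-2X/6-31G(d)//B3LYP-D3(BJ)/def2-SVP raises the barrier, counted from the separated molecules, by 2.6 kcal/mol, both in electronic energy in the gas phase. Next in this series stands a barrier of 14.9 kcal/mol in electronic energy above the separated molecules at M06-2X/6-311+G(d,p)//B3LYP-D3(BJ)/def2-SVP in the gas phase. As for the difference, set against B3LYP-D3(BJ)/def2-SVP, M06-2X/6-311+G(d,p)//B3LYP-D3(BJ)/def2-SVP raises the barrier, counted from the separated molecules, by 3.6 kcal/mol, both in electronic energy in the gas phase. The third member of the series gives a barrier of 17.6 kcal/mol in electronic energy above the separated molecules at M06-2X/def2-TZVP//B3LYP-D3(BJ)/def2-SVP in the gas phase, and set against B3LYP-D3(BJ)/def2-SVP, M06-2X/def2-TZVP//B3LYP-D3(BJ)/def2-SVP raises the barrier, counted from the separated molecules, by 6.3 kcal/mol, both in electronic energy in the gas phase. Its companion for the whole step is a reaction energy in electronic energy between the separate, relaxed molecules of the two sides at M06-2X/def2-TZVP//B3LYP-D3(BJ)/def2-SVP in the gas phase that comes to -45.3 kcal/mol.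

One level remains, of a different name. Here the computed value is a barrier of 12.9 kcal/mol in electronic energy above the separated molecules at PBE0-D3(BJ)/def2-TZVP//B3LYP-D3(BJ)/def2-SVP in the gas phase. What is shown concerns these levels and this one saddle point: set against B3LYP-D3(BJ)/def2-SVP, PBE0-D3(BJ)/def2-TZVP//B3LYP-D3(BJ)/def2-SVP raises the barrier, counted from the separated molecules, by 1.6 kcal/mol, both in electronic energy in the gas phase.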